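I start with what is drawn. The reactant is `N[c:3]1[n:6][o:8][cH:1][c:5]1N`, a ring of five atoms. C3 carries an amino group. C5 carries an amino group too. C1 carries only a hydrogen and sits between O8 and C5. N6 sits between C3 and O8.

The products are `N[C:5]#[CH:1]` and `N[C:3]#[N+:6][O-:8]`. So the ring splits into two fragments. C5-C3 breaks. C1-O8 breaks. C1 and C5 stay joined and leave as one fragment with the amino group of C5. C3, N6 and O8 stay joined and leave as the other fragment with the amino group of C3. In that fragment N6 is drawn with a positive charge and O8 with a negative one. The whole reaction is `N[c:3]1[n:6][o:8][cH:1][c:5]1N>>N[C:5]#[CH:1].N[C:3]#[N+:6][O-:8]`. All five ring atoms take part, so the reacting atoms themselves make up the ring of the transition state.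

What would one expect from this alone? The forecaster reasoned that the reverse step should release much energy, so that this direction should be costly. It reasoned that the barrier should be at least that cost plus the intrinsic barrier of the reverse step. The forecaster thought the two amino groups would stabilise the emerging fragments, and it expected that to trim the barrier only slightly. On the sequence, the forecaster judged the carbon-oxygen bond to be the weaker and more polar of the two. It reasoned that the carbon-carbon bond would be made first in the reverse direction, so that the carbon-oxygen bond should stretch first here. The forecaster thought the amino group on C5 would support positive character developing at C1, which is probably mistaken: such a donor makes C1 electron-rich and supports positive character at C5 instead. It expected a late transition state, since the step should run strongly against the energy. It expected a single stage with no intermediate plateau.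

Now I walk the path. Two conventions before I go. For the bonds, by bond order is meant the Wiberg bond order in the IAO basis. For the energies, the level is B3LYP-D3(BJ)/def2-SVP in the gas phase and the energies are given in electronic energy, unless something else is named; a barrier is counted from the minimum at the reactant end of the path.

I stop in the middle of the stretch and look at both breaking bonds. The calculation gives that at 50% of the stretch of the path in which the bonds change the electronic energy at B3LYP-D3(BJ)/def2-SVP in the gas phase is 78.5 kcal/mol above the minimum at the reactant end of the path, with C5-C3 at 1.88 Å (bond order 0.65), C1-O8 at 2.12 Å (0.52).

Where is the top? I keep my eye on the same two bonds and on the energy. The calculation gives that at 81% of that stretch the energy is 94.4 kcal/mol, with C5-C3 at 2.32 Å (bond order 0.19), C1-O8 at 2.41 Å (0.16).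

How high is the barrier, then? The calculation gives a barrier of 94.4 kcal/mol in electronic energy above the minimum at the reactant end of the path at B3LYP-D3(BJ)/def2-SVP in the gas phase. Beside it the calculation gives a barrier of 102.8 kcal/mol in electronic energy above the minimum at the reactant end of the path at ωB97M-V/def2-TZVP//B3LYP-D3(BJ)/def2-SVP in the gas phase.

Now the guesses, one at a time. On the height: the blind forecast of 63.0 kcal/mol for the barrier in electronic energy above the minimum at the reactant end of the path at B3LYP-D3(BJ)/def2-SVP in the gas phase came out 31.4 kcal/mol too low. On where the saddle sits: the blind forecast that the transition state would be late holds: judged by how far the bond changes have come, the transition state is late. On the form of the path: the forecast that the path would run in one stage holds: the path has a single stage. On the sequence of the two breaking bonds: the forecast that C1-O8 would change before C5-C3 along the path has the numbers leaning in its favour: they put C1-O8 ahead, though not by enough on every measure for a firm call.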